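Start at the reactant end of the path, where every bond is still as drawn on the left. The step in one line: `[CH:3]#[N+:2][CH2-:8].CS/[CH:9]=[CH:6]/C>>CS[C@H:9]1[CH:3]=[N:2][CH2:8][C@@H:6]1C`. The step drawn here, read from left to right, is a 1,3-dipolar cycloaddition of a nitrile ylide to an alkene.

Take the ylide, `[CH:3]#[N+:2][CH2-:8]`, to begin with. It is a chain of three heavy atoms: C3, N2 and C8. C3 is the terminal carbon; it carries one hydrogen and is triply bonded to N2. N2 has no hydrogen and carries the formal positive charge. C8 carries two hydrogens and the formal negative charge, and it is singly bonded to N2. Those three hydrogens are all this molecule bears; neither end has any other group on it.

Now the alkene, `CS/[CH:9]=[CH:6]/C`. Its double bond runs between C9 and C6, and each of these carbons carries one hydrogen and one group. A methylthio group sits on C9, with its sulfur bonded straight to that carbon. A methyl group sits on C6. As drawn, the two groups stand trans across the double bond. The two alkene carbons therefore carry different groups, and it is worth tracking which end goes where.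

Now the bonds, by label. C3-C9 forms, joining the terminal carbon of the ylide to the sulfur-bearing carbon. C8-C6 forms, joining the methylene end of the ylide to the methyl-bearing carbon. That makes two bonds forming, and none marked as breaking. C9-C6 drops to a single bond. N2-C8 is drawn single on both sides. The triple bond at N2 appears as a double bond in the product, and the formal charges are gone.

The product is `CS[C@H:9]1[CH:3]=[N:2][CH2:8][C@@H:6]1C`, a neutral five-membered ring of one nitrogen and four carbons. Going round it from the labels: C3 carries its hydrogen and is doubly bonded to N2, and C8 is now a ring methylene. C6 holds the methyl group and C9 holds the methylthio group, which puts the sulfur-bearing carbon right beside C3. C9 and C6 are both stereocentres as drawn, each with one hydrogen.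

A bond's progress is the share made of its change in Wiberg bond order from end to end of the path; the energies, electronic, in the gas phase, at B3LYP-D3(BJ)/def2-SVP, count from the complex of the two partners. The step has a barrier of 13.6 kcal/mol and a reaction energy of -63.6 kcal/mol. The saddle point in numbers: C3-C9 2.40 Å (bond order 0.25) and C8-C6 2.44 Å (bond order 0.26). The 166 steps of its class, computed alike, have a median of 23% for how far the two forming bonds have come at the saddle point, and eight of ten lie between 17% and 27%; here it is 25% on the mean: this step lies inside that span. Of these steps the half with a reaction energy of -61.9 kcal/mol or under has its saddle points at a median of 22%, the other half at 24%: in this class the bonds have come less far at the saddle points of the more downhill steps; this step is of the more downhill half. Its class beside two others computed alike, in the order of their median reaction energies; each gives that median and the median of how far the bonds have come at the saddle points: this step's own class, 166 steps: -61.9 kcal/mol, 23%; 43 steps of the kind a retro-Diels-Alder loss of an alkene from a bicyclooctadiene to an arene: -10.3 kcal/mol, 50%; 34 steps of the kind a [2+2] cycloreversion of a beta-lactam to an alkene and an isocyanate: +13.8 kcal/mol, 66%. A next step of this step's class has 6 points to allow for around the class's median: eight of ten or more of its steps keep within that; less far the more downhill that next step is. For steps of this kind the more reliable ωB97M-V/def2-TZVP puts the reaction energy about 8 kcal/mol lower than B3LYP-D3(BJ)/def2-SVP does, which would make it about -72 kcal/mol for this step. At ωB97M-V/def2-TZVP the median reaction energy for this step's class would be about -70 kcal/mol in place of -61.9 kcal/mol.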